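Take the drawings first. The phenoxy member runs `c1ccc(O[C:7]2=[CH:6][CH2:4][S:5][CH:1]=[CH:9]2)cc1>>c1ccc(O/[C:7](=[CH:9]/[CH:1]=[S:5])[CH:6]=[CH2:4])cc1`, and the hydrogen member runs `[CH:7]1=[CH:6][CH2:4][S:5][CH:1]=[CH:9]1>>[CH:7](/[CH:6]=[CH2:4])=[CH:9]/[CH:1]=[S:5]`. Each reactant is a six-membered ring holding one sulfur atom.

What sits on the reacting atoms? The bond that breaks joins S5 to the saturated carbon C4. S5-C1 rises to a double bond, C4-C6 rises to a double bond and C7-C9 rises to a double bond, while C6-C7 and C9-C1 drop to single bonds. The product is an open chain with a methylene end at C4 and a carbon-sulfur double bond at C1. C4, C6, C1 and C9 carry only hydrogen in both members.

The one group that varies stands on C7, with phenoxy in one member and hydrogen in the other. C7 is no end of the breaking bond and no neighbour of one: C6 stands between it and C4.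

What can a group there do to a bond it does not touch? The drawing alone cannot say, and only an expectation can be offered. The forecaster reasoned that sulfur would tolerate negative charge as the bond stretched. It reasoned that the carbon framework would spread positive charge, with C7 at the central position of that array. It argued that the oxygen lone pair of the phenoxy group could feed that deficiency, and it thought hydrogen would offer nothing of this kind. The forecaster expected the phenoxy member to have the lower barrier, and it guessed a figure for the gap.

One convention comes before any energy: read every energy as electronic energy at ωB97M-V/def2-TZVP on geometries from B3LYP-D3(BJ)/def2-SVP in the gas phase unless the sentence names something else, and every barrier as measured from the reactant at its lowest located minimum. The blind forecast that the phenoxy member would have the lower barrier holds: the barrier in electronic energy above the reactant at its lowest located minimum at ωB97M-V/def2-TZVP//B3LYP-D3(BJ)/def2-SVP in the gas phase for the hydrogen member, 31.9 kcal/mol, is higher than that for the phenoxy member, 28.5 kcal/mol. On the size of the gap, the blind forecast of 2.5 kcal/mol for the gap by which the phenoxy member would lie below the other, both barriers taken in electronic energy above the reactant at its lowest located minimum at ωB97M-V/def2-TZVP//B3LYP-D3(BJ)/def2-SVP in the gas phase, came out 0.9 kcal/mol too small, which counts as a hit. Stated from one member to the other, in the calculation, the barrier in electronic energy above the reactant at its lowest located minimum at ωB97M-V/def2-TZVP//B3LYP-D3(BJ)/def2-SVP in the gas phase of the phenoxy member lies 3.4 kcal/mol below that of the hydrogen member.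

A barrier alone says nothing about the bonds, so the saddle points have to be opened. How far has the breaking bond S5-C4 gone in each? For that question, bond orders are Wiberg bond orders in the IAO basis, at B3LYP-D3(BJ)/def2-SVP. The share of its change in bond order that S5-C4 has made at the transition state of the hydrogen member, 76%, and that at the transition state of the phenoxy member, 74%, are about the same.

Where do the two saddle points stand on their paths? In the calculation, the transition state is late in both members.

And where does each step end? On the computed paths, the reaction energy in electronic energy between the reactant and the product, each at its lowest located minimum at ωB97M-V/def2-TZVP//B3LYP-D3(BJ)/def2-SVP in the gas phase for the hydrogen member, 18.2 kcal/mol, is higher than that for the phenoxy member, 16.0 kcal/mol.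

A sceptic still asks how far the difference between the members hangs on the method. The geometry's own level gives a second reading: the barrier in electronic energy above the reactant at its lowest located minimum at B3LYP-D3(BJ)/def2-SVP in the gas phase for the phenoxy member, 20.5 kcal/mol, is lower than that for the hydrogen member, 24.1 kcal/mol.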